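`CC(=O)[C:8]#[N+:6][S-:3].CO[C@H](C)[CH:7]=[O:9]`

I start with the drawing. An acetyl group stands on C8. C8 is triply bonded to N6, and N6 carries S3. N6 bears the formal plus charge, S3 the formal minus charge. In the other partner, C7 is an aldehyde carbon with one hydrogen and a double bond to O9. The neighbour of C7 is a stereocentre with a methoxy group and a methyl group.

I write the step down: `CC(=O)[C:8]#[N+:6][S-:3].CO[C@H](C)[CH:7]=[O:9]>>CO[C@H](C)[C@@H:7]1[C:8](C(C)=O)=[N:6][S:3][O:9]1`. Two bonds must form, C8-C7 and S3-O9. C7-O9 drops to a single bond. C8-N6 is drawn triple on the left and double on the right. The right side holds a five-membered ring. Its atoms run C7, C8, N6, S3, O9.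

The step drawn here, read from left to right, is a 1,3-dipolar cycloaddition of a nitrile sulfide to a carbonyl group. This way round is one of two ways in which these two partners could add; calculation alone does not settle which way such partners take in an experiment.

Now my questions. How high is the barrier? From which starting point do I count it? What happens to that number when I change the method on the same geometries? What happens when I change the medium? Where does the step end?

I need an energy now. Unless something else is named, an energy here is an electronic energy at ωB97M-V/def2-TZVP on geometries from B3LYP-D3(BJ)/def2-SVP in the gas phase and a barrier is counted from the separated molecules. The calculation assigns this step a barrier of 11.7 kcal/mol at ωB97M-V/def2-TZVP//B3LYP-D3(BJ)/def2-SVP in the gas phase, in electronic energy, above the separated molecules.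

The two partners also form a complex. That complex is a second starting point. The same saddle point has a barrier of 19.1 kcal/mol at ωB97M-V/def2-TZVP//B3LYP-D3(BJ)/def2-SVP in the gas phase, in electronic energy, above the complex of the two partners.

I want the distance between the two zeros at the level of the geometries. Counted from the complex of the two partners the barrier in electronic energy at B3LYP-D3(BJ)/def2-SVP in the gas phase is 9.9 kcal/mol higher than counted from the separated molecules. The depth of the complex is no sharp number here: in a double-zeta basis close partners borrow each other's basis functions, and that lowers both the complex and the transition state by a few kcal/mol against the separated molecules.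

I move on to the method. I keep every structure and change the energy evaluation. With the saddle point and the minima on both sides kept as optimised at B3LYP-D3(BJ)/def2-SVP, the barrier in electronic energy above the separated molecules in the gas phase comes to 8.1 kcal/mol at B3LYP-D3(BJ)/def2-SVP, 17.4 kcal/mol at B3LYP/6-31G(d), 11.8 kcal/mol at M06-2X/6-31G(d), 13.2 kcal/mol at ωB97X-D/6-311+G(d,p) and 11.7 kcal/mol at ωB97M-V/def2-TZVP.

I take the shifts one at a time. First, set against B3LYP-D3(BJ)/def2-SVP, B3LYP/6-31G(d)//B3LYP-D3(BJ)/def2-SVP raises the barrier, counted from the separated molecules, by 9.3 kcal/mol; both barriers are in electronic energy in the gas phase. Second, set against B3LYP-D3(BJ)/def2-SVP, M06-2X/6-31G(d)//B3LYP-D3(BJ)/def2-SVP raises the barrier, counted from the separated molecules, by 3.7 kcal/mol; both barriers are in electronic energy in the gas phase. Third, set against B3LYP-D3(BJ)/def2-SVP, ωB97X-D/6-311+G(d,p)//B3LYP-D3(BJ)/def2-SVP raises the barrier, counted from the separated molecules, by 5.1 kcal/mol; both barriers are in electronic energy in the gas phase.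

The medium comes last. I have two continuum models for each of two solvents. I take the first solvent. Going from the gas phase to a conductor-like polarizable continuum model of toluene at B3LYP-D3(BJ)/def2-SVP, in electronic energy, raises the barrier, counted from the separated molecules, by 1.5 kcal/mol, and going from the gas phase to the SMD (solvation model based on density) continuum model of toluene at B3LYP-D3(BJ)/def2-SVP, in electronic energy, raises the barrier, counted from the separated molecules, by 2.5 kcal/mol. I take the second solvent. Going from the gas phase to a conductor-like polarizable continuum model of acetonitrile at B3LYP-D3(BJ)/def2-SVP, in electronic energy, raises the barrier, counted from the separated molecules, by 2.8 kcal/mol, and going from the gas phase to the SMD (solvation model based on density) continuum model of acetonitrile at B3LYP-D3(BJ)/def2-SVP, in electronic energy, raises the barrier, counted from the separated molecules, by 3.3 kcal/mol.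

That leaves the end of the path. The step has a -9.0 kcal/mol reaction energy at B3LYP-D3(BJ)/def2-SVP in the gas phase, in electronic energy, between the minima at the two ends of the path. It also has a -23.2 kcal/mol reaction energy at ωB97M-V/def2-TZVP//B3LYP-D3(BJ)/def2-SVP in the gas phase, in electronic energy, between the minima at the two ends of the path.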